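What can be read off the drawing before any energy is asked for? In `CC[C:2](C)=[N+:8]=[N-:4]` the diazo carbon C2 carries an ethyl group and a methyl group and is joined to N8, and N8 is joined to the terminal nitrogen N4. In `CC(=O)[C:5]#[CH:9]` the alkyne carbon C5 bears an acetyl group, while C9 bears only a hydrogen. The product `CC[C@@:2]1(C)[N:8]=[N:4][C:5](C(C)=O)=[CH:9]1` is a ring of five atoms. To reach it, C2-C9 forms and N4-C5 forms, C2-N8 drops to a single bond and C9-C5 drops to a double bond. At the saddle point the reacting atoms form a ring of five atoms.

How high should the climb be, judged from the drawing alone? The forecaster reasoned that the two alkyl groups push electron density onto the diazo carbon. It reasoned that the acetyl group draws density out of the triple bond. The forecaster concluded that the two partners are well paired in their frontier orbitals, so that the climb should be an easy one. It thought that the two alkyl groups would add some cost as the alkyne end approaches, so that the barrier should not be among the very smallest. For the reaction energy, the forecaster argued that trading pi bonds for two sigma bonds should release a great deal of energy. It assumed that the ring would gain no special stabilisation.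

A number means nothing until its convention is fixed: unless something else is named, an energy here is an electronic energy at ωB97M-V/def2-TZVP on geometries from B3LYP-D3(BJ)/def2-SVP in the gas phase, and a barrier is counted from the separated molecules. On that footing the saddle point stands at a barrier in electronic energy above the separated molecules at ωB97M-V/def2-TZVP//B3LYP-D3(BJ)/def2-SVP in the gas phase that comes to 4.9 kcal/mol. Against this value, the blind forecast of 11.0 kcal/mol for the barrier in electronic energy above the separated molecules at ωB97M-V/def2-TZVP//B3LYP-D3(BJ)/def2-SVP in the gas phase lies 6.1 kcal/mol over the calculated value. What of the other side of the path? The product lies at a -64.3 kcal/mol reaction energy in electronic energy between the separate, relaxed molecules of the two sides at ωB97M-V/def2-TZVP//B3LYP-D3(BJ)/def2-SVP in the gas phase. The blind forecast of -42.0 kcal/mol for the reaction energy in electronic energy between the separate, relaxed molecules of the two sides at ωB97M-V/def2-TZVP//B3LYP-D3(BJ)/def2-SVP in the gas phase lies 22.3 kcal/mol over the calculated value.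

Is the separated pair the only place to count from? The two partners form a complex on the way in, and from there the calculation has a barrier in electronic energy above the complex of the two partners at ωB97M-V/def2-TZVP//B3LYP-D3(BJ)/def2-SVP in the gas phase that comes to 10.2 kcal/mol. At the level of the geometries, counted from the complex of the two partners the barrier in electronic energy at B3LYP-D3(BJ)/def2-SVP in the gas phase is 7.8 kcal/mol higher than counted from the separated molecules. The depth of the complex is no sharp number here: in a double-zeta basis close partners borrow each other's basis functions, and that lowers both the complex and the transition state by a few kcal/mol against the separated molecules.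

What does a change of method do on the same geometries? With the saddle point and the minima on both sides kept as optimised at B3LYP-D3(BJ)/def2-SVP, the barrier in electronic energy above the separated molecules in the gas phase comes to 1.2 kcal/mol at B3LYP-D3(BJ)/def2-SVP, 0.1 kcal/mol at B3LYP-D3(BJ)/6-31G(d), 1.8 kcal/mol at PBE0-D3(BJ)/def2-TZVP and 4.9 kcal/mol at ωB97M-V/def2-TZVP. For one of these the shift is spelled out: set against B3LYP-D3(BJ)/def2-SVP, PBE0-D3(BJ)/def2-TZVP//B3LYP-D3(BJ)/def2-SVP moves the barrier, counted from the separated molecules, by 0.6 kcal/mol, which counts as about the same, both in electronic energy in the gas phase.

And a surrounding medium? For the polar case, going from the gas phase to the SMD (solvation model based on density) continuum model of acetonitrile at B3LYP-D3(BJ)/def2-SVP, in electronic energy, moves the barrier, counted from the separated molecules, by 0.9 kcal/mol, which counts as about the same. With the other continuum model, going from the gas phase to a conductor-like polarizable continuum model of acetonitrile at B3LYP-D3(BJ)/def2-SVP, in electronic energy, moves the barrier, counted from the separated molecules, by 1.0 kcal/mol, which counts as about the same. Turning to toluene, going from the gas phase to the SMD (solvation model based on density) continuum model of toluene at B3LYP-D3(BJ)/def2-SVP, in electronic energy, moves the barrier, counted from the separated molecules, by 0.1 kcal/mol, which counts as about the same, and going from the gas phase to a conductor-like polarizable continuum model of toluene at B3LYP-D3(BJ)/def2-SVP, in electronic energy, moves the barrier, counted from the separated molecules, by 0.4 kcal/mol, which counts as about the same.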